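In `CCOC(=O)C[C:6](C)([CH3:8])[S@:3](C)=[O:1]` the bond C6-S3 has to break, and O1 has to form a new bond to a hydrogen taken from a carbon beside C6. Two kinds of carbon can give that hydrogen up: a methyl carbon on C6, and the methylene carbon that lies between C6 and the ester group.

The methyl hydrogen path is drawn as `CCOC(=O)C[C:6](C)([CH3:8])[S@:3](C)=[O:1]>>CCOC(=O)C[C:6](C)=[CH2:8].C[S:3][OH:1]`. Here H8-O1 forms, H8-C8 breaks and C6-S3 breaks in the same step. C8-C6 rises to a double bond, S3-O1 drops to a single bond, and `C=C(C)CC(=O)OCC` leaves beside `CSO`.

The methylene hydrogen path is drawn as `CCOC(=O)[CH2:2][C:6](C)(C)[S@:3](C)=[O:1]>>CCOC(=O)[CH:2]=[C:6](C)C.C[S:3][OH:1]`. The sulfur end looks the same: H2-O1 forms, C6-S3 breaks and S3-O1 drops to a single bond. The carbon end differs: H2-C2 breaks, C2-C6 rises to a double bond, and the ester group ends up attached to that double bond in `CCOC(=O)C=C(C)C`. The sulfur-bearing product is again `CSO`.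

Both paths start from one reactant, and both must break C6-S3. What is open is this: how far has each bond come at each transition state, how high is each barrier, and what sets the two transition states apart?

Start with the methyl hydrogen and the three bonds that change on its path. How far has each come at the saddle point? Progress along a bond is read here from its order, and bond orders are Wiberg bond orders in the IAO basis, at B3LYP-D3(BJ)/def2-SVP. The optimised structure has H8-O1 at 1.29 Å and H8-C8 at 1.32 Å and C6-S3 at 2.51 Å at the transition state of the methyl hydrogen path. For the hydrogen in transit, at the transition state of the methyl hydrogen path, H8-C8 and H8-O1 are about equally far along.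

Now the methylene hydrogen, at its own saddle point. In the calculation this structure has H2-O1 at 1.23 Å and H2-C2 at 1.39 Å and C6-S3 at 2.27 Å at the transition state of the methylene hydrogen path. Its shape is s-cis: the non-reacting carbonyl group on C2 has its oxygen on the same side of its bond to C2 as the forming double bond C2-C6. How do the three changing bonds stand against one another here? H2-C2 and H2-O1 are about equally far along at the transition state of the methylene hydrogen path. As for the bond to sulfur, at the transition state of the methylene hydrogen path, C6-S3 is less advanced than H2-O1, and at the transition state of the methylene hydrogen path, C6-S3 is less advanced than H2-C2.

With both saddle points in view, the next question is their height above the shared reactant. Energies are given in electronic energy at ωB97M-V/def2-TZVP//B3LYP-D3(BJ)/def2-SVP in the gas phase and a barrier is counted from the reactant at its lowest located minimum, unless something else is named. Setting the two paths side by side, going from the methyl hydrogen path to the methylene hydrogen path lowers the barrier in electronic energy above the reactant at its lowest located minimum at ωB97M-V/def2-TZVP//B3LYP-D3(BJ)/def2-SVP in the gas phase by 9.6 kcal/mol, from 35.4 kcal/mol to 25.8 kcal/mol. On these barriers, the methylene hydrogen path is favoured over the methyl hydrogen path, of the paths computed. A second reading of the same pair comes from the geometry calculation: the barrier in electronic energy above the reactant at its lowest located minimum at B3LYP-D3(BJ)/def2-SVP in the gas phase on the methylene hydrogen path, 16.3 kcal/mol, is lower than that on the methyl hydrogen path, 24.5 kcal/mol.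

What do the two product sides come to? The reaction energy in electronic energy between the separate, relaxed molecules of the two sides at ωB97M-V/def2-TZVP//B3LYP-D3(BJ)/def2-SVP in the gas phase on the methylene hydrogen path, 15.5 kcal/mol, is lower than that on the methyl hydrogen path, 19.0 kcal/mol.

What separates the two transition states? One question is where each stands on its path, and the transition state is central in both paths. Another is the overall progress of the three bonds: the mean share of their change in bond order that the three forming and breaking bonds have made at the transition state of the methyl hydrogen path, 51%, and that at the transition state of the methylene hydrogen path, 47%, are about the same. Then comes the evenness of their motion, and here the synchronicity at the transition state of the methyl hydrogen path, 0.95, is larger than that at the transition state of the methylene hydrogen path, 0.88.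

The bond shared by both paths remains. C6-S3 at the transition state of the methyl hydrogen path, 2.51 Å, is longer than that bond at the transition state of the methylene hydrogen path, 2.27 Å. And the C6-S3 distance at the transition state, does it go along with the barrier here?

In this pair the lower barrier in electronic energy above the reactant at its lowest located minimum at ωB97M-V/def2-TZVP//B3LYP-D3(BJ)/def2-SVP in the gas phase goes with the shorter C6-S3 distance at the transition state.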